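Two bonds have to be made in `Cl[C:9]1=[CH:6][CH:5]=[CH:7]C1.CCC(=O)/[CH:4]=[CH:2]\C>>CCC(=O)[C@H:4]1[C@@:9]2(Cl)C[C@H:7]([CH:5]=[CH:6]2)[C@H:2]1C`: C9-C4 and C7-C2. Nothing is cut outright, but the double bonds get reshuffled. C4-C2 drops to a single bond, C9-C6 and C5-C7 each drop to a single bond, and C6-C5 rises to a double bond. The step drawn here, read from left to right, is a Diels-Alder reaction.

Look at what sits where. Chlorine is on C9 in the five-membered ring, while the open-chain partner carries the propanoyl group on C4 and a methyl group on C2. The ring carbon between C9 and C7 ends up as a one-carbon bridge in the product. The transition state in question is the exo one, s-cis at the carbonyl group on C4, with the reacting atoms in a ring of six.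

How high is the climb to that saddle point? And when someone quotes a barrier, what exactly are they quoting: which kind of energy, and counted from where?

The setting, unless another is named: electronic energy, ωB97M-V/def2-TZVP//B3LYP-D3(BJ)/def2-SVP, the gas phase, with a barrier measured from the separated molecules. In those terms the calculation gives a 15.9 kcal/mol barrier at ωB97M-V/def2-TZVP//B3LYP-D3(BJ)/def2-SVP in the gas phase, in electronic energy, above the separated molecules.

Now walk down the list of energy kinds, one correction at a time, keeping the same saddle point and the same zero. Next comes an 18.0 kcal/mol barrier at ωB97M-V/def2-TZVP//B3LYP-D3(BJ)/def2-SVP in the gas phase, in electronic energy with zero-point energy, above the separated molecules. Then the list brings a 17.2 kcal/mol barrier at ωB97M-V/def2-TZVP//B3LYP-D3(BJ)/def2-SVP in the gas phase, in enthalpy, above the separated molecules. Free energy is the figure I reach for when I plan a reaction, and the saddle point carries a 31.6 kcal/mol barrier at ωB97M-V/def2-TZVP//B3LYP-D3(BJ)/def2-SVP in the gas phase, in free energy (harmonic, 1 atm), above the separated molecules.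

The treatment after Grimme gives each vibration an entropy between that of a harmonic oscillator and that of a free rotor, closer to the rotor the softer the vibration, and it leaves zero-point energy and enthalpy harmonic. Handled that way, the saddle point has a 32.1 kcal/mol barrier at ωB97M-V/def2-TZVP//B3LYP-D3(BJ)/def2-SVP in the gas phase, in free energy (low modes after Grimme, 1 atm), above the separated molecules.

The standard state is the remaining switch. Once it is changed, the harmonic treatment gives a 29.7 kcal/mol barrier at ωB97M-V/def2-TZVP//B3LYP-D3(BJ)/def2-SVP in the gas phase, in free energy (harmonic, 1 M), above the separated molecules. The Grimme treatment gives a 30.2 kcal/mol barrier at ωB97M-V/def2-TZVP//B3LYP-D3(BJ)/def2-SVP in the gas phase, in free energy (low modes after Grimme, 1 M), above the separated molecules.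

So far every count has started from the separated molecules. What happens when the count starts from the complex of the two partners? From that zero the saddle point has a 20.9 kcal/mol barrier at ωB97M-V/def2-TZVP//B3LYP-D3(BJ)/def2-SVP in the gas phase, in electronic energy, above the complex of the two partners. The free energy from that zero stands as a 24.8 kcal/mol barrier at ωB97M-V/def2-TZVP//B3LYP-D3(BJ)/def2-SVP in the gas phase, in free energy (harmonic, 1 atm), above the complex of the two partners.

How far apart do the two zeros lie? Counted from the complex of the two partners the barrier in electronic energy at B3LYP-D3(BJ)/def2-SVP in the gas phase is 7.2 kcal/mol higher than counted from the separated molecules. Keep basis-set superposition in mind: with a double-zeta basis, partners that sit close use each other's basis functions, so the complex and the saddle point both come out a few kcal/mol too low relative to the separated molecules.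

That leaves the other end of the path. Where does the step lead with C9-C4 and C7-C2 in place? The step has a -17.2 kcal/mol reaction energy at B3LYP-D3(BJ)/def2-SVP in the gas phase, in electronic energy, between the minima at the two ends of the path. The path ends with a -23.1 kcal/mol reaction energy at ωB97M-V/def2-TZVP//B3LYP-D3(BJ)/def2-SVP in the gas phase, in electronic energy, between the minima at the two ends of the path.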